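`C[SiH:7](C)[CH2:1][C:9](c1ccc(C(F)F)cc1)=[O:2]`

Two bonds are at issue, Si7-O2 and Si7-C1, in the step `C[SiH:7](C)[CH2:1][C:9](c1ccc(C(F)F)cc1)=[O:2]>>C[SiH:7](C)[O:2][C:9](c1ccc(C(F)F)cc1)=[CH2:1]`. Si7-O2 forms and Si7-C1 breaks. In the drawing, Si7 keeps its two methyl groups and its hydrogen throughout, and the aryl ring with its difluoromethyl group stays on C9. Between those two bonds lies the atom chain C1, C9 and O2, and its drawn bonds change as well: C1-C9 rises to a double bond and C9-O2 drops to a single bond. As drawn, from left to right, this step is a 1,3-shift of a silyl group from carbon to oxygen.

The saddle point and the minima on both sides were optimised at B3LYP-D3(BJ)/def2-SVP, and every other level discussed here is a single-point energy on those geometries. Two questions are open for this one saddle point. How high does it lie above the reactant? How far does that number differ from one level to the next? One convention comes first: unless something else is named, an energy here is an electronic energy at B3LYP-D3(BJ)/def2-SVP in the gas phase, and a barrier is counted from the reactant at its lowest located minimum.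

The shifts come ahead of the barriers, beginning with the pair of levels that shares one functional and differs in basis set. In electronic energy in the gas phase, the change from B3LYP-D3(BJ)/def2-SVP to M06-2X/6-311+G(d,p)//B3LYP-D3(BJ)/def2-SVP moves the barrier, counted from the reactant at its lowest located minimum, by 0.5 kcal/mol, which counts as about the same. For the other member of the pair, in electronic energy in the gas phase, the change from B3LYP-D3(BJ)/def2-SVP to M06-2X/6-31G(d)//B3LYP-D3(BJ)/def2-SVP lowers the barrier, counted from the reactant at its lowest located minimum, by 1.3 kcal/mol. The next level keeps the basis set of the geometry's own level and changes the functional. In electronic energy in the gas phase, the change from B3LYP-D3(BJ)/def2-SVP to PBE0-D3(BJ)/def2-SVP//B3LYP-D3(BJ)/def2-SVP lowers the barrier, counted from the reactant at its lowest located minimum, by 1.2 kcal/mol. Two levels remain, each with a functional and a basis set of its own. With the first of them, in electronic energy in the gas phase, the change from B3LYP-D3(BJ)/def2-SVP to ωB97M-V/def2-TZVP//B3LYP-D3(BJ)/def2-SVP lowers the barrier, counted from the reactant at its lowest located minimum, by 3.7 kcal/mol. With the second, in electronic energy in the gas phase, the change from B3LYP-D3(BJ)/def2-SVP to ωB97X-D/6-311+G(d,p)//B3LYP-D3(BJ)/def2-SVP raises the barrier, counted from the reactant at its lowest located minimum, by 2.9 kcal/mol.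

What, then, are the barriers themselves, taken in the same order? Keeping the structures of the saddle point and of the minima on both sides as B3LYP-D3(BJ)/def2-SVP gave them, the barrier in electronic energy above the reactant at its lowest located minimum in the gas phase is 32.2 kcal/mol at B3LYP-D3(BJ)/def2-SVP, 32.7 kcal/mol at M06-2X/6-311+G(d,p), 30.9 kcal/mol at M06-2X/6-31G(d), 31.0 kcal/mol at PBE0-D3(BJ)/def2-SVP, 28.5 kcal/mol at ωB97M-V/def2-TZVP and 35.1 kcal/mol at ωB97X-D/6-311+G(d,p).

Now the reaction energies, which compare the two ends of the step, with silicon on C1 at one end and on O2 at the other. The geometry's own level comes first, and the step comes to a -6.4 kcal/mol reaction energy in electronic energy between the separate, relaxed molecules of the two sides at B3LYP-D3(BJ)/def2-SVP in the gas phase. The pair that shares a functional gives a -7.4 kcal/mol reaction energy in electronic energy between the separate, relaxed molecules of the two sides at M06-2X/6-311+G(d,p)//B3LYP-D3(BJ)/def2-SVP in the gas phase and a -7.3 kcal/mol reaction energy in electronic energy between the separate, relaxed molecules of the two sides at M06-2X/6-31G(d)//B3LYP-D3(BJ)/def2-SVP in the gas phase. The level that keeps the basis set gives a -4.3 kcal/mol reaction energy in electronic energy between the separate, relaxed molecules of the two sides at PBE0-D3(BJ)/def2-SVP//B3LYP-D3(BJ)/def2-SVP in the gas phase. The remaining two levels give a -8.6 kcal/mol reaction energy in electronic energy between the separate, relaxed molecules of the two sides at ωB97M-V/def2-TZVP//B3LYP-D3(BJ)/def2-SVP in the gas phase and a -2.8 kcal/mol reaction energy in electronic energy between the separate, relaxed molecules of the two sides at ωB97X-D/6-311+G(d,p)//B3LYP-D3(BJ)/def2-SVP in the gas phase.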